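Here is what we have on the board: `O=c1o[cH:4][cH:5][cH:8][cH:2]1.Br[CH:9]=[CH2:6]>>O=C1O[C@H:4]2[CH:5]=[CH:8][C@@H:2]1[CH2:6][C@@H:9]2Br`. In the ring of the left partner, C4 carries the ring oxygen and C2 stands next to the carbonyl carbon. C5 and C8 lie between those two atoms. In the other partner, C9 carries the bromine and C6 is the bare methylene end. Two bonds form, C2-C6 and C4-C9. C8-C5 rises to a double bond, while C2-C8, C5-C4 and C6-C9 each drop to a single bond.

The step drawn here, read from left to right, is a Diels-Alder reaction of a 2-pyrone with an alkene.

Let us start with what the forecaster made of these structures. The forecaster reasoned that the delocalized pyrone ring would lose its stabilization on reacting. From the structures one would then expect a barrier above that of a simple open-chain diene. The forecaster thought the lone bromine would give the alkene no strong activation. It reasoned that the frontier orbital gap would not be especially small. For the energy of the step, the forecaster judged that the lost delocalization would reduce the energy released. The new bicyclic lactone bridge should reduce it as well. It concluded that the step would still run downhill by a reduced amount.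

Before we write any energy on the board, we fix one convention: unless the sentence names something else, read every energy as electronic energy at ωB97M-V/def2-TZVP on geometries from B3LYP-D3(BJ)/def2-SVP in the gas phase and every barrier as measured from the separated molecules. For the saddle point, the calculation finds a 20.8 kcal/mol barrier at ωB97M-V/def2-TZVP//B3LYP-D3(BJ)/def2-SVP in the gas phase, in electronic energy, above the separated molecules.

The blind forecast of 27.0 kcal/mol for the barrier in electronic energy above the separated molecules at ωB97M-V/def2-TZVP//B3LYP-D3(BJ)/def2-SVP in the gas phase turned out 6.2 kcal/mol too high.

The two partners also form a complex, and we can take that minimum as a starting point of its own. Counted from there, the climb comes out as a 25.7 kcal/mol barrier at ωB97M-V/def2-TZVP//B3LYP-D3(BJ)/def2-SVP in the gas phase, in electronic energy, above the complex of the two partners.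

Now we compare the two zeros on the level that gave us the geometries. Counted from the complex of the two partners the barrier in electronic energy at B3LYP-D3(BJ)/def2-SVP in the gas phase is 6.2 kcal/mol higher than counted from the separated molecules. One caution: in a basis of this size each partner borrows the other's basis functions once the two are close, which lowers the complex and the transition state by a few kcal/mol against the separated molecules (basis-set superposition).

Next we hold the structures still and change only the method of the energy. One set of structures, the saddle point and the minima on both sides as optimised at B3LYP-D3(BJ)/def2-SVP, gives a barrier in electronic energy above the separated molecules in the gas phase of 16.7 kcal/mol at B3LYP-D3(BJ)/def2-SVP, 20.2 kcal/mol at B3LYP-D3(BJ)/def2-TZVP, 23.6 kcal/mol at ωB97X-D/def2-TZVP and 20.8 kcal/mol at ωB97M-V/def2-TZVP. We can also write these as shifts. Set against B3LYP-D3(BJ)/def2-SVP, B3LYP-D3(BJ)/def2-TZVP//B3LYP-D3(BJ)/def2-SVP raises the barrier, counted from the separated molecules, by 3.5 kcal/mol; both barriers are in electronic energy in the gas phase. Likewise, set against B3LYP-D3(BJ)/def2-SVP, ωB97X-D/def2-TZVP//B3LYP-D3(BJ)/def2-SVP raises the barrier, counted from the separated molecules, by 6.9 kcal/mol; both barriers are in electronic energy in the gas phase.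

Now we follow the step to its end. The path closes with a -21.5 kcal/mol reaction energy at B3LYP-D3(BJ)/def2-SVP in the gas phase, in electronic energy, between the minima at the two ends of the path. The same minima give a -27.2 kcal/mol reaction energy at ωB97M-V/def2-TZVP//B3LYP-D3(BJ)/def2-SVP in the gas phase, in electronic energy, between the minima at the two ends of the path. The two sides taken apart give a -32.1 kcal/mol reaction energy at ωB97M-V/def2-TZVP//B3LYP-D3(BJ)/def2-SVP in the gas phase, in electronic energy, between the separate, relaxed molecules of the two sides.

The blind forecast of -16.0 kcal/mol for the reaction energy in electronic energy between the separate, relaxed molecules of the two sides at ωB97M-V/def2-TZVP//B3LYP-D3(BJ)/def2-SVP in the gas phase turned out 16.1 kcal/mol too high.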